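Two bonds have to form across `CC[N:3]=[N+:6]=[N-:9].COC(=O)O[CH:2]=[C:4](C)C>>CC[N:3]1[N:6]=[N:9][C@H:2](OC(=O)OC)[C:4]1(C)C`: N3-C4 and N9-C2. Let us read the drawing slowly. N3 and N9 are the two ends of the three-nitrogen chain, C4 is the alkene carbon with two methyl groups, and C2 is the alkene carbon with the oxygen of the methyl carbonate group. C4-C2 and N3-N6 each drop to a single bond, and the two new bonds close a ring of five atoms in `CCN1N=N[C@H](OC(=O)OC)C1(C)C`.

Now we make one change. On the board we swap `CC[N:3]=[N+:6]=[N-:9]` for `COC[N:3]=[N+:6]=[N-:9]`, and `COC(=O)OC=C(C)C` stays as it is. Ethyl becomes methoxymethyl, and that group sits directly on N3, an atom that takes on a new bond in this step. Everything else is untouched. Two questions are open for us. How high is the barrier for each member? And what do the two new bonds look like at each transition state?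

Before we write any energy on the board, we agree on terms: unless the sentence names something else, read every energy as electronic energy at ωB97M-V/def2-TZVP on geometries from B3LYP-D3(BJ)/def2-SVP in the gas phase and every barrier as measured from the separated molecules. In the calculation, from the ethyl member to the methoxymethyl member the barrier in electronic energy above the separated molecules at ωB97M-V/def2-TZVP//B3LYP-D3(BJ)/def2-SVP in the gas phase goes up by 2.6 kcal/mol, from 22.2 kcal/mol to 24.8 kcal/mol.

Now the saddle points, one bond at a time. The group stands on N3. The bond to ask about is N3-C4, and then N9-C2 at the other end of the chain. How far has each come, and how evenly do the two change? To talk about that we need a yardstick: bond orders are Wiberg bond orders in the IAO basis, at B3LYP-D3(BJ)/def2-SVP. Setting the pair side by side, the two members are about the same in the mean share of their change in bond order that the two forming bonds have made, the share of its change in bond order that N3-C4 has made, the share of its change in bond order that N9-C2 has made and the synchronicity, all at the transition state. The position on the path is the next thing on our list, and here the transition state is early in both members.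

Where does the step end? Each member closes to its own ring, `CCN1N=N[C@H](OC(=O)OC)C1(C)C` for ethyl and `COCN1N=N[C@H](OC(=O)OC)C1(C)C` for methoxymethyl. For these two ring products, the reaction energy in electronic energy between the separate, relaxed molecules of the two sides at ωB97M-V/def2-TZVP//B3LYP-D3(BJ)/def2-SVP in the gas phase for the ethyl member, -31.2 kcal/mol, is higher than that for the methoxymethyl member, -32.9 kcal/mol.

We return to the barriers for one more line on the board, where the calculation finds that the barrier in electronic energy above the separated molecules at B3LYP-D3(BJ)/def2-SVP in the gas phase for the methoxymethyl member, 17.2 kcal/mol, is higher than that for the ethyl member, 15.9 kcal/mol.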